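Take the drawing before anything else: `FC(F)(F)[C:5]1=[CH:4][CH:6]=[CH:3][C@H:9]1[SiH3:1]>>FC(F)(F)[C@:5]1([SiH3:1])[CH:4]=[CH:6][CH:3]=[CH:9]1`. The ring holds five carbons: C5, C4, C6, C3 and C9. C9 is the saturated ring carbon, and it carries the silyl group and one hydrogen. Its ring neighbour C5 carries the trifluoromethyl group and is doubly bonded to C4. Its other ring neighbour, C3, bears a hydrogen and is doubly bonded to C6. So the silyl group and the trifluoromethyl group start on adjacent ring carbons, and in the right-hand structure both sit on C5, which then has four single bonds and no hydrogen.

What must change for one drawing to become the other? Si1-C9 breaks and the new bond Si1-C5 forms. In the ring, C9-C3 rises to a double bond and C4-C6 rises to a double bond, while C5-C4 drops to a single bond and C6-C3 drops to a single bond. As drawn, from left to right, this step is a [1,5]-sigmatropic shift of a silyl group around a cyclopentadiene ring.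

What could be foreseen from these structures alone? One would expect a single rearrangement in which silicon bridges C5 and C9 in a cyclic transition state. The forecaster reasoned that a large, polarisable silicon would bridge cheaply. It reasoned that the trifluoromethyl group on C5 should stabilise an anion-like charge on the ring, which would argue for a lower barrier. It also argued that the silyl group would land on a carbon already bearing that group, and that this would make the forming bond harder to make. The forecaster judged that these two effects would roughly cancel. The forecaster expected Si1-C9 and Si1-C5 to change together because silicon would bridge symmetrically. It concluded that the transition state would be central. It concluded too that the path would have one stage with no intermediate.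

Each of these claims calls for a number, and a sceptic asks first what the numbers mean. Energies are given in electronic energy at B3LYP-D3(BJ)/def2-SVP in the gas phase, unless something else is named, and a barrier is counted from the minimum at the reactant end of the path. Charges are IAO charges and bond orders are Wiberg bond orders in the IAO basis.

Now the molecule itself. Where do silicon, C5 and C9 stand at the near edge of the stretch in which the bonds change? 2% into the stretch of the path in which the bonds change, the electronic energy at B3LYP-D3(BJ)/def2-SVP in the gas phase stands at 3.6 kcal/mol above the minimum at the reactant end of the path; Si1-C5 is 2.65 Å long (bond order 0.05), Si1-C9 is 1.95 Å long (0.77).

The next thing to ask is how high the path goes. The climb to the transition state comes out as a barrier in electronic energy above the minimum at the reactant end of the path at B3LYP-D3(BJ)/def2-SVP in the gas phase that comes to 15.5 kcal/mol. Beside it stands a barrier in electronic energy above the minimum at the reactant end of the path at ωB97M-V/def2-TZVP//B3LYP-D3(BJ)/def2-SVP in the gas phase that comes to 13.8 kcal/mol. The blind forecast of 15.0 kcal/mol for the barrier in electronic energy above the minimum at the reactant end of the path at B3LYP-D3(BJ)/def2-SVP in the gas phase came out 0.5 kcal/mol too low, which counts as a hit.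

A height alone leaves open where the summit lies. So where along the stretch is it? The transition state lies at 55% of the stretch of the path in which the bonds change. The blind forecast that the transition state would be central holds: judged by how far the bond changes have come, the transition state is central.

A sceptic then turns to the two silicon bonds. Do they change together, or one after the other? Si1-C5 is half changed at 55% of the stretch of the path in which the bonds change. Si1-C9 is half changed at 55% of that stretch. The blind forecast that the two bonds would change together along the path is left without a verdict here.

And how many stages does the whole change take? The forecast that the path would run in one stage holds: along the path the bonds change in one stage.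

One more look at the molecule remains. How do the contacts of silicon with C5 and C9 stand at the far edge of the stretch? 98% into the stretch of the path in which the bonds change, the electronic energy at B3LYP-D3(BJ)/def2-SVP in the gas phase stands at 4.7 kcal/mol above the minimum at the reactant end of the path; Si1-C5 is 1.96 Å long (bond order 0.73), Si1-C9 is 2.57 Å long (0.08). The point at 98% of that stretch is not the path's end: its energy stands 2.2 kcal/mol above the minimum at the product end of the path. The calculation gives a 2.5 kcal/mol reaction energy in electronic energy between the minima at the two ends of the path at B3LYP-D3(BJ)/def2-SVP in the gas phase.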